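Take the bonds to be made and broken, label by label, from the reaction as drawn: `O=[c:9]1[o:1][n:4][c:2](-[c:8]2cccc(-c3ccco3)c2)[o:5]1>>O=[C:9]=[O:1].c1coc(-c2ccc[c:8]([N:4]=[C:2]=[O:5])c2)c1`. As drawn, from left to right, this step is a loss of carbon dioxide from a dioxazolone to an isocyanate (the Lossen type). What is new on the product side? One bond, C8-N4. What is gone? Three bonds: C8-C2, N4-O1 and C9-O5.

Now look at each molecule. On the left you have one molecule, `O=[c:9]1[o:1][n:4][c:2](-[c:8]2cccc(-c3ccco3)c2)[o:5]1`. Its dioxazolone ring is five-membered and holds two carbons, two oxygens and one nitrogen. Walk round it and you meet C9, O1, N4, C2 and O5, and then C9 again. C9 carries a carbonyl oxygen outside the ring. C2 carries a benzene ring through C8, and that benzene ring bears a furan ring meta to C8, joined through the furan carbon next to the furan oxygen.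

On the right you have two molecules. The small one is carbon dioxide, `O=[C:9]=[O:1]`, built from C9, O1 and the carbonyl oxygen of the reactant. The other is the isocyanate `[O:5]=[C:2]=[N:4][c:8]1cccc(-c2ccco2)c1`, in which N4, C2 and O5 stand in a row on the benzene ring.

What happens at the benzene ring? C8 passes from C2 to N4. And at the two oxygens of the old ring? The O1-C9 bond rises to a double bond, and C2-O5 rises to a double bond as well.

By reaction energy is meant the difference between the separate, relaxed molecules of the two sides; both levels are run on one set of geometries, from B3LYP-D3(BJ)/def2-SVP; all energies are electronic energies in the gas phase. For this step the calculation gives a reaction energy of -40.9 kcal/mol at B3LYP-D3(BJ)/def2-SVP and of -44.8 kcal/mol at B3LYP-D3(BJ)/def2-TZVP: a shift of -3.9 kcal/mol. Among the 256 steps counted for this class, the shift has its median at -3.9 kcal/mol; -4.5 kcal/mol to -3.5 kcal/mol holds eight of ten; among those counted, this step lies inside that span. Given a further step of the class, its reaction energy at B3LYP-D3(BJ)/def2-SVP less 3.9 kcal/mol stands for the one at B3LYP-D3(BJ)/def2-TZVP, usually to within 0.6 kcal/mol (how far that span reaches from its median); it is the shift's spread that the margin measures: how near either level comes to the true value is another matter. Worked on this step, -40.9 kcal/mol less 3.9 kcal/mol makes -44.8 kcal/mol: the value at B3LYP-D3(BJ)/def2-TZVP, to the tenth.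

How often such an estimate holds was counted on some computed cases of the class; for further cases it may hold less often.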